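`C[C:8](=O)[N:1](C)/[C:4](C)=[N:9]/c1ccoc1`

You have one bond to make, C8-N9, and one to break, C8-N1, in this reaction: `C[C:8](=O)[N:1](C)/[C:4](C)=[N:9]/c1ccoc1>>C[C:8](=O)[N:9](c1ccoc1)/[C:4](C)=[N:1]/C`. As drawn, from left to right, this step is a 1,3-shift of an acyl group between the two nitrogens of an amidine. What is the reactant? Look at N1, which carries three groups: a methyl group, C4, and the acetyl group, attached through its carbonyl carbon C8. C4 bears a methyl group of its own and is double-bonded to N9. And what does N9 carry besides C4? A five-membered furan ring, attached through a ring carbon that has no bond to the ring oxygen. Now trace the chain N1, C4, N9: C8 hangs on one end of it and has to reach the other end. What is new in the product? C8 is bonded to N9, which bears C4, the furan ring and the acetyl group. N1-C4 rises to a double bond, C4-N9 drops to a single bond, and N1 bears only C4 and its methyl group. Geometries from B3LYP-D3(BJ)/def2-SVP; on them electronic energies in the gas phase, barriers from the reactant at its lowest located minimum. The barrier of this step: 30.9 kcal/mol at B3LYP-D3(BJ)/def2-SVP; 31.8 kcal/mol at ωB97M-V/def2-TZVP; the move, +0.9 kcal/mol. For that change the class's median is +1.3 kcal/mol over 76 steps computed alike; eight of ten lie between +0.6 kcal/mol and +2.0 kcal/mol; this step lies inside that span. The barrier at ωB97M-V/def2-TZVP of a next step computed alike is estimated by its barrier at B3LYP-D3(BJ)/def2-SVP with the class's median added, give or take 0.7 kcal/mol: in the class itself that held for eight of ten or more of the steps. Taken as it is, this step's barrier at B3LYP-D3(BJ)/def2-SVP misses the one at ωB97M-V/def2-TZVP by 0.9 kcal/mol; with the median added it reads 32.2 kcal/mol and misses by 0.4 kcal/mol: within the allowance. This step is one of the 76 steps counted.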